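The azide `COC(=O)C[N:5]=[N+:4]=[N-:2]` carries a methylene group on N5, and that methylene bears the ester group; N4 is the central nitrogen and N2 the terminal one. The alkyne `c1cc([C:3]#[CH:9])co1` has the furan ring on C3, while C9 is the terminal carbon and bears a hydrogen. Two bonds must form between these molecules, and the two ends of the alkyne can meet the two ends of the azide in two ways. On the substituted carbon at substituted nitrogen path, N5-C3 and N2-C9 form, as drawn in `COC(=O)C[N:5]=[N+:4]=[N-:2].c1cc([C:3]#[CH:9])co1>>COC(=O)C[n:5]1[n:4][n:2][cH:9][c:3]1-c1ccoc1`: the ring carbon bearing the furan is bonded to the nitrogen bearing the methylene. On the substituted carbon at terminal nitrogen path, N5-C9 and N2-C3 form, giving `COC(=O)C[n:5]1[n:4][n:2][c:3](-c2ccoc2)[cH:9]1`, where the ring carbon bearing the furan is bonded to N2 and the ring carbon bearing hydrogen is bonded to N5. Each product holds a new five-membered ring of three nitrogens and two carbons.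

The forecaster reasoned that the ester group one carbon away from N5 would withdraw electron density from the azide. It reasoned that this would pull the empty azide orbital down. The forecaster thought that this empty orbital would have its largest lobe on N2. The forecaster argued that the furan ring would raise the filled alkyne orbital and polarise it toward C3, but that direction is probably mistaken, as such a ring usually puts the larger lobe on the far carbon, C9. On the forecaster's premise, the strongest orbital pairing should bring N2 toward C3. The filled azide orbital should likewise meet the empty alkyne orbital along N5 and C9. The forecaster judged that C3 beside N5 would put the furan ring next to the ester-bearing methylene, whereas C3 beside N2 would keep the two groups apart. The forecaster expected that the substituted carbon at terminal nitrogen path would have the lower barrier.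

Unless something else is named, barriers are counted from the separated molecules and given in electronic energy, in the gas phase, at ωB97M-V/def2-TZVP//B3LYP-D3(BJ)/def2-SVP. The blind forecast that the substituted carbon at terminal nitrogen path would have the lower barrier does not hold: the barrier in electronic energy above the separated molecules at ωB97M-V/def2-TZVP//B3LYP-D3(BJ)/def2-SVP in the gas phase on the substituted carbon at substituted nitrogen path, 18.9 kcal/mol, and that on the substituted carbon at terminal nitrogen path, 19.5 kcal/mol, are about the same.

The bond orders are of Wiberg's kind, in the IAO basis, at B3LYP-D3(BJ)/def2-SVP. What do the two saddle points look like? Take the substituted carbon at substituted nitrogen path. There, N2-C9 at the transition state of the substituted carbon at substituted nitrogen path, 2.12 Å, is shorter than N5-C3, 2.23 Å. On the bond orders, N5-C3 has covered 20% of the way to its product bond order at the transition state of the substituted carbon at substituted nitrogen path, and N2-C9 has covered 25% of the way to its product bond order. Comparing the pair, N2-C9 and N5-C3 are about equally far along at the transition state of the substituted carbon at substituted nitrogen path.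

The other path has its own pair of forming bonds, N5-C9 and N2-C3. On the substituted carbon at terminal nitrogen path, the reacting atoms form a ring of five atoms at the transition state. For the distances in that ring, N2-C3 at the transition state of the substituted carbon at terminal nitrogen path, 2.25 Å, is longer than N5-C9, 2.15 Å. The bond orders complete the description: N5-C9 has covered 23% of the way to its product bond order at the transition state of the substituted carbon at terminal nitrogen path, and N2-C3 has covered 21% of the way to its product bond order. Once again comparing the pair, at the transition state of the substituted carbon at terminal nitrogen path, N5-C9 and N2-C3 are about equally far along.

Setting the two barriers side by side, the barrier in electronic energy above the separated molecules at ωB97M-V/def2-TZVP//B3LYP-D3(BJ)/def2-SVP in the gas phase of the substituted carbon at terminal nitrogen path and that of the substituted carbon at substituted nitrogen path lie 0.6 kcal/mol apart, which counts as about the same. The substituted carbon at substituted nitrogen path and the substituted carbon at terminal nitrogen path lie too close to name a winner.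

Where along the reaction do the saddle points lie? The transition state is early in both paths. And the two ring products? Here the reaction energy in electronic energy between the separate, relaxed molecules of the two sides at ωB97M-V/def2-TZVP//B3LYP-D3(BJ)/def2-SVP in the gas phase on the substituted carbon at substituted nitrogen path, -74.8 kcal/mol, and that on the substituted carbon at terminal nitrogen path, -74.5 kcal/mol, are about the same.

One further pair of barriers remains. One path has a 12.8 kcal/mol barrier in electronic energy above the separated molecules at B3LYP-D3(BJ)/def2-SVP in the gas phase on the substituted carbon at substituted nitrogen path. The other has a 13.8 kcal/mol barrier in electronic energy above the separated molecules at B3LYP-D3(BJ)/def2-SVP in the gas phase on the substituted carbon at terminal nitrogen path.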